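I begin with the drawing: `CC(C)C[CH2:8][C:1][O:3]C>>CC(C)C/[CH:8]=[CH:1]\[O:3]C`. On the left, C1 has two bonds, one to O3 and one to C8. O3 carries a methyl group, so C1 bears a methoxy group. C8 is the neighbour, and it holds H8, a second hydrogen and an isobutyl group. On the right, the former H8 is bonded to C1, and the methoxy group and the isobutyl group remain on their carbons. The H8-C1 bond forms. The H8-C8 bond breaks. C8-C1 rises to a double bond.

The step drawn here, read from left to right, is a 1,2-shift of hydrogen in a singlet carbene.

One saddle point separates the two ends. How high is it? Which number do I call the barrier? What becomes of that number when I change the kind of energy, and what becomes of it when I keep the geometries and change the level?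

I fix my terms now: what follows is electronic energy at ωB97M-V/def2-TZVP on geometries from B3LYP-D3(BJ)/def2-SVP in the gas phase wherever nothing else is named, with each barrier counted from the reactant at its lowest located minimum. The calculation gives a barrier of 20.7 kcal/mol in electronic energy above the reactant at its lowest located minimum at ωB97M-V/def2-TZVP//B3LYP-D3(BJ)/def2-SVP in the gas phase. That is my starting number.

I move on to the next kind of energy. Zero-point energy is the energy that a molecule's vibrations keep even in their lowest state. With it included, the step carries a barrier of 18.5 kcal/mol in electronic energy with zero-point energy above the reactant at its lowest located minimum at ωB97M-V/def2-TZVP//B3LYP-D3(BJ)/def2-SVP in the gas phase. Enthalpy comes next, and the step shows a barrier of 18.4 kcal/mol in enthalpy above the reactant at its lowest located minimum at ωB97M-V/def2-TZVP//B3LYP-D3(BJ)/def2-SVP in the gas phase. Now free energy: here I have a barrier of 18.2 kcal/mol in free energy (harmonic, 1 atm) above the reactant at its lowest located minimum at ωB97M-V/def2-TZVP//B3LYP-D3(BJ)/def2-SVP in the gas phase. I change the treatment of the low modes, and the step has a barrier of 18.5 kcal/mol in free energy (low modes after Grimme, 1 atm) above the reactant at its lowest located minimum at ωB97M-V/def2-TZVP//B3LYP-D3(BJ)/def2-SVP in the gas phase. The standard state is the last thing to change. I switch it for the harmonic treatment and find a barrier of 18.2 kcal/mol in free energy (harmonic, 1 M) above the reactant at its lowest located minimum at ωB97M-V/def2-TZVP//B3LYP-D3(BJ)/def2-SVP in the gas phase. The same switch with the other treatment leaves me with a barrier of 18.5 kcal/mol in free energy (low modes after Grimme, 1 M) above the reactant at its lowest located minimum at ωB97M-V/def2-TZVP//B3LYP-D3(BJ)/def2-SVP in the gas phase.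

Now I hold the structures still and change only the level. With the saddle point and the minima on both sides kept as optimised at B3LYP-D3(BJ)/def2-SVP, the barrier in electronic energy above the reactant at its lowest located minimum in the gas phase comes to 19.7 kcal/mol at B3LYP-D3(BJ)/def2-SVP, 18.6 kcal/mol at PBE0-D3(BJ)/def2-TZVP, 19.9 kcal/mol at ωB97X-D/def2-SVP, 20.6 kcal/mol at ωB97X-D/def2-TZVP and 20.7 kcal/mol at ωB97M-V/def2-TZVP. I take the shifts one at a time. Going from B3LYP-D3(BJ)/def2-SVP to PBE0-D3(BJ)/def2-TZVP//B3LYP-D3(BJ)/def2-SVP, in electronic energy in the gas phase, lowers the barrier, counted from the reactant at its lowest located minimum, by 1.1 kcal/mol. Next, going from B3LYP-D3(BJ)/def2-SVP to ωB97X-D/def2-SVP//B3LYP-D3(BJ)/def2-SVP, in electronic energy in the gas phase, moves the barrier, counted from the reactant at its lowest located minimum, by 0.2 kcal/mol, which counts as about the same. Then, going from B3LYP-D3(BJ)/def2-SVP to ωB97X-D/def2-TZVP//B3LYP-D3(BJ)/def2-SVP, in electronic energy in the gas phase, moves the barrier, counted from the reactant at its lowest located minimum, by 0.9 kcal/mol, which counts as about the same.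

That leaves the question of where the step leads. The step has a reaction energy in electronic energy between the minima at the two ends of the path at B3LYP-D3(BJ)/def2-SVP in the gas phase that comes to -43.0 kcal/mol. The step shows a reaction energy in electronic energy between the minima at the two ends of the path at ωB97M-V/def2-TZVP//B3LYP-D3(BJ)/def2-SVP in the gas phase that comes to -39.8 kcal/mol.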